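`C[C:9](C)=[N+:7]=[CH-:5].C[CH:6]=O`

Notes to self on this step, bonds up front. C5-H6 forms, C9-C6 forms, and C6-H6 breaks. That, with C9-N7 dropping from a double to a single bond, is the whole bookkeeping as drawn.

The two molecules are `C[C:9](C)=[N+:7]=[CH-:5]` and `C[CH:6]=O`. In the one with the formal charges, C5 is the anionic carbon, N7 in the middle carries the positive charge, and C9 at the other end holds two methyl groups. In the aldehyde, C6 is the carbonyl carbon and H6 is the hydrogen attached to it. The product is `C[C:6](=O)[C:9](C)(C)[N:7]=[CH2:5]`. Reading it off: the acetyl carbon C6 now sits on C9, which has become a carbon with four single bonds, and H6 has ended up on C5, which is a methylene end doubly bonded to N7. The formal charges are gone. The carbonyl oxygen keeps its double bond to C6 throughout.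

Everything here belongs to one reaction step, with one saddle point between the separated pair and the product. How high is that saddle point? And how far does the answer differ once the energy is evaluated at another level on the same optimised structures?

Conventions, so I do not forget them: the level is B3LYP-D3(BJ)/def2-SVP in the gas phase and the energies are given in electronic energy, unless something else is named; a barrier is counted from the separated molecules.

With the geometry's own level, the climb is a barrier in electronic energy above the separated molecules at B3LYP-D3(BJ)/def2-SVP in the gas phase that comes to 16.7 kcal/mol.

Next in line is the level with the same name minus the dispersion term, where the single points yield a barrier in electronic energy above the separated molecules at B3LYP/def2-SVP//B3LYP-D3(BJ)/def2-SVP in the gas phase that comes to 23.9 kcal/mol. As a difference, set against B3LYP-D3(BJ)/def2-SVP, B3LYP/def2-SVP//B3LYP-D3(BJ)/def2-SVP raises the barrier, counted from the separated molecules, by 7.2 kcal/mol, both in electronic energy in the gas phase.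

Then comes the remaining level, for which the calculation finds a barrier in electronic energy above the separated molecules at ωB97M-V/def2-TZVP//B3LYP-D3(BJ)/def2-SVP in the gas phase that comes to 20.9 kcal/mol. For the notebook, set against B3LYP-D3(BJ)/def2-SVP, ωB97M-V/def2-TZVP//B3LYP-D3(BJ)/def2-SVP raises the barrier, counted from the separated molecules, by 4.2 kcal/mol, both in electronic energy in the gas phase.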